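Let us start with the drawing and see what sits on the reacting atoms in `C[N+:8](=[CH2:3])[CH-:6]/[CH:7]=[C:10](/C1OCCO1)[CH3:1]>>C[N:8]([CH3:3])/[CH:6]=[CH:7]\[C:10](C1OCCO1)=[CH2:1]`. C1 is a methyl carbon on C10, and it carries the hydrogen H1. C10 also bears a five-membered ring with two oxygens, and it is double-bonded to C7. C7 is joined to C6, which carries the formal negative charge, and C6 stands on the positively charged N8. N8 holds a methyl group and is double-bonded to C3, a methylene end. As drawn, from left to right, this step is a [1,6] shift of hydrogen from a methyl group, cis to the dipole on the far carbon of the vinyl group, to the methylene end of a vinyl azomethine ylide, giving an N-methyl-1-aminodiene.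

What has to change? H1-C3 forms and H1-C1 breaks, as H1 travels from C1 to C3. Around the chain, C1-C10 rises to a double bond, C10-C7 drops to a single bond, C7-C6 rises to a double bond and N8-C3 drops to a single bond. How far has each bond come at the transition state, and which of the two bonds to hydrogen is further along?

Begin with the distances. The optimised structure has H1-C3 at 1.50 Å and H1-C1 at 1.28 Å at the transition state. The path itself runs from H1-C1 measuring 1.11 Å at the reactant end of the path to H1-C3 measuring 1.11 Å at the product end of the path.

Now you need a scale for progress: the bond orders are of Wiberg's kind, in the IAO basis and the charges are IAO charges, at B3LYP-D3(BJ)/def2-SVP. On that scale the saddle point carries an H1-C3 bond order of 0.36 at the transition state and an H1-C1 bond order of 0.57. H1-C3 has covered 36% of the way to its product bond order, and H1-C1 has covered 38% of the way to its product bond order. So which bond is further along? H1-C1 and H1-C3 are about equally far along at the transition state.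

And the bonds of the chain? The saddle point carries a C1-C10 bond order of 1.27 at the transition state and a C10-C7 bond order of 1.43. Next to them stand a C7-C6 bond order of 1.43 and an N8-C3 bond order of 1.24.

How much charge does the travelling hydrogen carry? The calculation has H1 with a charge of 0.13 e at the reactant end of the path and H1 with a charge of 0.13 e at the transition state.

Where does the saddle point lie between reactant and product? This is an early transition state, and the path has a single stage.

How high is the climb, and where does the step end? Unless something else is named, an energy here is an electronic energy with zero-point energy at ωB97M-V/def2-TZVP on geometries from B3LYP-D3(BJ)/def2-SVP in the gas phase and a barrier is counted from the reactant at its lowest located minimum. The climb comes out as a 7.3 kcal/mol barrier above the reactant at its lowest located minimum, in electronic energy with zero-point energy at ωB97M-V/def2-TZVP//B3LYP-D3(BJ)/def2-SVP in the gas phase. The step ends with a reaction energy of -22.1 kcal/mol between the reactant and the product, each at its lowest located minimum, in electronic energy with zero-point energy at ωB97M-V/def2-TZVP//B3LYP-D3(BJ)/def2-SVP in the gas phase.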